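I begin with what the forecaster could see. It had the two drawn structures, the list of bonds that change, the method and the medium. It had no number from any calculation.

Let me read the same structures myself. The reactant is `C=[C:3]=[C:6](N)[C:2](C)(O)[OH:1]`. The product is `C=[C:3]([OH:1])/[C:6](N)=[C:2](/C)O`. O1 is a hydroxyl oxygen on C2. C2 also bears a methyl group and a second hydroxyl group. C6 bears the amino group and is bonded to both C2 and C3. C3 is the middle carbon of the cumulated pair of double bonds. Between reactant and product, C2-O1 breaks. C3-O1 forms. C6-C2 rises to a double bond. C6-C3 drops to a single bond. The reacting atoms C2, C6, C3 and O1 make a ring of four atoms at the transition state. That is all the drawing gives me.

Now the forecast. The forecaster reasoned that positive charge would build on C2 as its bond to O1 stretched. It thought the remaining hydroxyl group on C2 would spread that charge. It reasoned that the unsaturated carbons would carry the charge through C6 to C3, where the oxygen should attach. The amino group was expected to push electron density into this arrangement. The forecaster concluded that these groups should make the shift easier than a bare migration of this kind. It argued that the four-membered ring, poor overlap of the oxygen with both carbons and the lack of any surrounding medium would keep the barrier up. On geometry, the forecaster pictured both carbon-oxygen distances as long, and it expected the forming one to be slightly the longer of the two. The forecaster judged the transition state to be central.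

Geometry comes next. At the saddle point the calculation gives 1.71 Å for C2-O1 and 1.67 Å for C3-O1 at the transition state. Next I want bond orders, and one convention applies: the charges are IAO charges and the bond orders are of Wiberg's kind, in the IAO basis, at B3LYP-D3(BJ)/def2-SVP on the data set's geometries. The calculation gives a bond order of 0.59 for C2-O1 at the transition state and a bond order of 0.61 for C3-O1. On how much each has changed: C2-O1 has made 39% of its change in bond order, and C3-O1 has made 57% of its change in bond order. For the pair, on average the two forming and breaking bonds stand at 48% of their change in bond order. The carbon skeleton shows a bond order of 1.02 for C6-C2 and a bond order of 1.43 for C6-C3. For the charges the calculation gives C2 with a charge of 0.42 e, C3 with a charge of 0.18 e and O1 with a charge of -0.43 e.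

Now I need energies. The convention is this: the level is B3LYP-D3/TZVP in the gas phase and the energies are given in electronic energy, unless something else is named; a barrier is counted from the reactant as the data set optimised it on its own. The energies are the RGD1 data set's own, at B3LYP-D3/TZVP; the set assigned the saddle point to this reaction with a trained classifier and reports no path followed from it at a DFT level; bond orders and charges are ours, at B3LYP-D3(BJ)/def2-SVP on the data set's geometries. The data set lists this step in the opposite direction: the side told here as the reactant is the one that it lists as the product, and the barrier told here is counted from the data set's own energies of the saddle point and of that side.

How high is the climb? The calculation gives a 56.7 kcal/mol barrier in electronic energy at B3LYP-D3/TZVP in the gas phase (above the reactant as the data set optimised it on its own). For the two sides it gives a reaction energy in electronic energy at B3LYP-D3/TZVP in the gas phase (between the molecules of the two sides, each as the data set optimised it on its own) that comes to -8.2 kcal/mol. For the way back it gives a reverse barrier in electronic energy at B3LYP-D3/TZVP in the gas phase (above the product as the data set optimised it on its own) that comes to 64.8 kcal/mol.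

I take the verdicts one by one. On the barrier: the blind forecast of 32.0 kcal/mol for the barrier in electronic energy at B3LYP-D3/TZVP in the gas phase (above the reactant as the data set optimised it on its own) lies 24.7 kcal/mol under the calculated value. On the breaking bond: the blind forecast of 1.98 Å for C2-O1 at the transition state is 0.27 Å longer than the calculated value. On the forming bond: the forecast of 2.05 Å for C3-O1 is 0.38 Å longer than the calculated value. On the character of the transition state: the blind forecast that the transition state would be central holds: the saddle point is central.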